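Which bonds are made and broken in `[BH3-:6][NH3+:9].CC/[CH:5]=[N:1]/C>>[BH2:6][NH2:9].CC[CH2:5][NH:1]C`, and which molecules stand on each side of the arrow?

As drawn, from left to right, this step is a transfer of two hydrogens from an amine borane to an imine.

H9-N1 and H6-C5 are the two new bonds; H9-N9 and B6-H6 are the two that break. The left side holds two molecules. The amine borane `[BH3-:6][NH3+:9]` carries a formal negative charge on B6 and a formal positive charge on N9. The imine `CC/[CH:5]=[N:1]/C` has a double bond between C5 and N1, an ethyl group on C5 and a methyl group on N1. In the same step, C5-N1 drops to a single bond. The right side also holds two molecules. The aminoborane `[BH2:6][NH2:9]` carries no formal charge on B6 or N9. In the secondary amine `CC[CH2:5][NH:1]C`, C5 is a saturated carbon, and C5 and the former ethyl group make up a propyl group on N1.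

Geometries, harmonic frequencies and energies are all computed at B3LYP-D3(BJ)/def2-SVP in the gas phase; each reaction energy is the difference between the separate, relaxed molecules of the two sides: what the product side has, less what the reactant side has; throughout this class two molecules become two others. For this step the calculation gives a reaction energy of -26.3 kcal/mol in electronic energy and of -24.4 kcal/mol with zero-point energy: its correction is +1.9 kcal/mol. Zero-point energy is what vibrations hold even at absolute zero: the correction is the product side's zero-point energy less the reactant side's. Across all classes, over 2,071 computed steps in which two molecules become two others (none larger than 23 non-hydrogen atoms), the median of the corrections is +1.2 kcal/mol and four in five fall between -0.2 kcal/mol and +1.8 kcal/mol; without a class to go by, the estimate is the electronic reaction energy plus 1.2 kcal/mol, give or take 1.4 kcal/mol. A step run backwards has the opposite correction, though, so that estimate holds only for steps like those counted. Counting this class alone, 127 steps give a median correction of +1.7 kcal/mol, four in five between +1.3 kcal/mol and +2.1 kcal/mol; this step's own correction lies inside that range. The reaction energy with zero-point energy of a further step of this class is estimated by its electronic reaction energy plus 1.7 kcal/mol, the margin being 0.4 kcal/mol, as far as that range reaches from the median; neither margin says how accurate a reaction energy is at this level: each measures the spread of the correction. For this step the coarser estimate is -25.1 kcal/mol, the computed value -24.4 kcal/mol: 0.7 kcal/mol away, inside the coarser rule's margin of 1.4 kcal/mol. By the class's median, -26.3 kcal/mol plus 1.7 kcal/mol, the estimate for this step is -24.6 kcal/mol: a gap of 0.2 kcal/mol to the computed -24.4 kcal/mol, inside the class's margin of 0.4 kcal/mol; the nearer estimate is the class's.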